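Student: What happens, bond by bond, when the trifluoromethyl radical meets this substrate?

Tutor: Begin with the groups in the reaction as drawn: `c1(Cl)c(OCc2nc(no2)-c2ccc(Cl)cc2)ccc(c1Cl)C(=O)[C:2](CC)=[CH2:6].F[C:3](F)F>>n1oc(nc1-c1ccc(cc1)Cl)COc1c(c(Cl)c(C([C:2](CC)[CH2:6][C:3](F)(F)F)=O)cc1)Cl`. C2 carries an ethyl group and a carbonyl group, and the carbonyl carbon is bonded to a benzene ring with two chlorine atoms on it. C6, joined to C2 by the double bond, carries two hydrogens and nothing else. C3, the radical carbon, carries three fluorine atoms.

In kind, the step is an addition of a carbon radical to the methylene carbon of an alkene that bears a carbonyl group.

Now compare the two sides of the drawing. One new bond appears: C6-C3 forms. C6-C2 becomes single. In the product, C2 is the radical carbon, with the ethyl group and the carbonyl group on it.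

Two questions about geometry come next. How close are C6 and C3 at the transition state? And what has happened there to the length of the double bond? In the reactant, the calculation shows C6-C2 at 1.33 Å at the path's start. The transition state shows a C6-C3 length of 2.50 Å at the transition state, next to a C6-C2 distance of 1.34 Å in the transition state. The product has a C6-C3 length of 1.52 Å at the product end, next to a C6-C2 distance of 1.49 Å at the product end.

That leaves two questions about energy: how high is the transition state, and where does the product side lie? Now the energies: barriers count from the two partners' complex, as gas-phase free energy (298 K, 1 atm, Grimme's treatment of low modes). The energies and geometries stem from a neural network potential, OrbMol v2. This step has a barrier of 1.9 kcal/mol. On the product side stands a -40.6 kcal/mol reaction energy between the two end minima. The barrier is counted from a single conformer and arrangement of the partners, and a lower one may exist. The potential mimics ωB97M-V/def2-TZVPD.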